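The bonds you have to make in `C[Si](C)(C)[C:7](=[O:1])[CH:9]=[C:8]=[O:4].C1C[C:2](=[O:3])C1>>C[Si](C)(C)[C:7]1=[CH:9][C:8](=[O:4])[O:3][C:2]2(CCC2)[O:1]1` are O1-C2 and C8-O3. As drawn, from left to right, this step is a [4+2] cycloaddition of an alpha-oxoketene with a carbonyl compound to a 1,3-dioxin-4-one. What are the two molecules? Start with the left-hand one. O1 is the oxygen of a ketone carbonyl, and its carbon, C7, carries a trimethylsilyl group, which puts silicon directly on the carbonyl carbon. C7 is joined to C9, a carbon with one hydrogen. C9 is joined by a double bond to C8, the ketene carbon, and C8 holds O4 by a second double bond. Read along the chain and you find the four atoms that take up the partner: O1, C7, C9 and C8, with O1 and C8 as the two ends. And the right-hand molecule? It is cyclobutanone, a four-membered carbon ring with C2 as its carbonyl carbon and O3 as its oxygen. A methylene group stands on each side of C2. Which end meets which atom? O1 bonds to C2, and O3 bonds to C8. Which bonds break? None breaks outright, as drawn. O1-C7 drops to a single bond, C9-C8 drops to a single bond, and C2-O3 drops to a single bond, while C7-C9 rises to a double bond. What do you have at the end? You have a new six-membered ring of O1, C2, O3, C8, C9 and C7. C2 is now a spiro centre bearing both ring oxygens, C8 is an ester carbon, and the trimethylsilyl group stands on the ring double bond at C7. Barriers from the complex of the two partners, in electronic energy, in the gas phase, on geometries optimised at B3LYP-D3(BJ)/def2-SVP. The barriers here count from the complex to which the two molecules first bind: at B3LYP-D3(BJ)/def2-SVP it lies 11.3 kcal/mol below them, and from them the barrier would read -4.0 kcal/mol, a negative number. The depth of the complex is no sharp number here: in a double-zeta basis close partners borrow each other's basis functions, and that lowers both the complex and the transition state by a few kcal/mol against the separated molecules. +1.7 kcal/mol: by so much this step's barrier moves from B3LYP-D3(BJ)/def2-SVP, 7.3 kcal/mol, to B3LYP-D3(BJ)/def2-TZVP, 9.0 kcal/mol. For that change the class's median is +1.7 kcal/mol over 248 steps computed alike; eight of ten lie between +0.8 kcal/mol and +2.4 kcal/mol; this step lies inside that span. A next step of this class computed alike: its barrier at B3LYP-D3(BJ)/def2-SVP plus the class's median, give or take 0.9 kcal/mol, is what to expect at B3LYP-D3(BJ)/def2-TZVP: it held in eight of ten or more of these steps. For this step too the sum came within the allowance: 9.0 kcal/mol, 0.0 kcal/mol from its barrier at B3LYP-D3(BJ)/def2-TZVP; with nothing added the two barriers lie 1.7 kcal/mol apart; this step is one of the 248 steps counted.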